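Which bonds does the step `Fc1ccccc1[C:1]#[N+:3][S-:5].C[C:9]#[C:6]CO>>C[c:9]1[c:1](-c2ccccc2F)[n:3][s:5][c:6]1CO` make, which does it undo, and what stands at the reacting atoms? The step drawn here, read from left to right, is a 1,3-dipolar cycloaddition of a nitrile sulfide to an alkyne. Two bonds form: C1-C9 joins the nitrile carbon of the nitrile sulfide to the alkyne carbon that bears the methyl group, and S5-C6 joins the sulfur end of the nitrile sulfide to the alkyne carbon that bears the hydroxymethyl group. Nothing is broken outright. C1-N3 is a triple bond on the reactant side and a ring bond on the product side, and C9-C6, the triple bond of the alkyne, is a ring bond there as well. Written with localised bonds, each of these two is a double bond in the product. One reactant is the nitrile sulfide, with a formal positive charge on N3 and a formal negative charge on S5. Its carbon end, C1, carries a fluorophenyl ring whose fluorine stands ortho to C1. The other reactant is an internal alkyne with an alcohol group at one end of its chain: C9 carries the methyl group and C6 carries the hydroxymethyl group. The product side holds a single molecule, an isothiazole: a five-membered ring with one sulfur and one nitrogen, and with no formal charges. The nitrile sulfide brings C1, N3 and S5 into that ring, and the alkyne brings C9 and C6. The class is one in which two molecules become one; energies, geometries and harmonic frequencies alike come from B3LYP-D3(BJ)/def2-SVP, gas phase; both reaction energies are taken between the separate, relaxed molecules of the two sides, the reactant side's energy being taken off the product side's; 298.15 K, every species an ideal gas at 1 atm. The electronic reaction energy of this step, -77.9 kcal/mol, becomes -58.0 kcal/mol in free energy: the correction amounts to +19.9 kcal/mol. +17.2 kcal/mol is the entropy term by itself: two freely moving molecules have become one, which trades translation and rotation for vibration; beside the entropy term stands +2.7 kcal/mol of zero-point energy and thermal enthalpy. Over 22,021 computed steps of every class in which two molecules become one (up to 28 non-hydrogen atoms), the corrections centre on a median of +18.1 kcal/mol, with four in five between +16.1 kcal/mol and +19.7 kcal/mol; a step of an unknown class can go by this: add 18.1 kcal/mol to its electronic reaction energy, give or take 2.0 kcal/mol. That count is mostly of cycloadditions, though, and a whole class of any kind can lie outside its margin, often at about 15 kcal/mol. For the 396 steps counted in this class alone the correction has a median of +17.4 kcal/mol and spans +15.9 kcal/mol to +19.4 kcal/mol in four cases of five; the step told here stands over that range. For a further step of the class: add 17.4 kcal/mol to its electronic reaction energy to obtain the one in free energy; margin 2.0 kcal/mol (how far that range reaches from its median); the two margins come from how far the corrections scatter; the error of the level itself is in neither. For this step the count of molecules alone leads to -59.8 kcal/mol, the calculation to -58.0 kcal/mol: a gap of 1.8 kcal/mol, inside the count's margin of 2.0 kcal/mol. The class's rule, worked likewise: -77.9 kcal/mol plus 17.4 kcal/mol gives -60.5 kcal/mol, 2.5 kcal/mol from the computed -58.0 kcal/mol, outside the class's margin of 2.0 kcal/mol; of the two the rule by the count of molecules lands nearer.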